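In `C[C:2](=[O:10])[C:9](C1CCC1)=[C:3]=[O:8].C[C:4]#[CH:5]>>C[c:2]1[o:10][c:4](C)[cH:5][c:3](=[O:8])[c:9]1C1CCC1`, the bonds to be made are O10-C4, between the ketone oxygen of one molecule and the methyl-bearing alkyne carbon of the other, and C3-C5, between the central ketene carbon and the alkyne carbon that carries hydrogen. As drawn, from left to right, this step is a [4+2] cycloaddition of an alpha-oxoketene with an alkyne to a 4H-pyran-4-one. In the alpha-oxoketene `C[C:2](=[O:10])[C:9](=[C:3]=[O:8])C1CCC1`, O10 is the oxygen of an acetyl group whose carbonyl carbon is C2, and C3 is the central carbon of the ketene unit, which ends in O8. C9, the other ketene carbon, bears a cyclobutyl group and links the two units. The alkyne `[CH:5]#[C:4]C` is propyne: C4 bears the methyl group, C5 bears the terminal hydrogen, and C4-C5 is the triple bond. The product `C[c:4]1[cH:5][c:3](=[O:8])[c:9](C2CCC2)[c:2](C)[o:10]1` is one molecule with a six-membered ring that contains one oxygen atom. No drawn connection between two atoms is lost. O10-C2 drops to a single bond, C9-C3 drops to a single bond, and C2-C9 rises to a double bond. C4-C5 is a double bond on the product side. Throughout this class two molecules become one; the two reaction energies told here are taken between the separate, relaxed molecules of the two sides, as the product side's energy less the reactant side's; the level is B3LYP-D3(BJ)/def2-SVP in the gas phase, for geometries and harmonic frequencies too; 298.15 K, every species an ideal gas at 1 atm. The correction of this step is +18.6 kcal/mol: its reaction energy is -64.1 kcal/mol in electronic energy and -45.5 kcal/mol in free energy. +14.6 kcal/mol is the entropy term by itself: two freely moving molecules have become one, which trades translation and rotation for vibration; the rest of the correction, +4.0 kcal/mol, is zero-point energy and thermal enthalpy. Over 22,021 computed steps of every class in which two molecules become one (up to 28 non-hydrogen atoms), around a median of +18.1 kcal/mol, four in five of the corrections lie from +16.1 kcal/mol to +19.7 kcal/mol; for a step whose class is not counted, that gives: electronic reaction energy plus 18.1 kcal/mol, margin 2.0 kcal/mol. The margin is too narrow for some kinds of joining, though, whose correction is only about 15 kcal/mol. Set apart as this class, 277 counted steps show a median correction of +18.8 kcal/mol, with +17.5 kcal/mol to +20.1 kcal/mol for four in five; this step's own correction lies inside that range. The finer rule puts the reaction energy in free energy of a further step of the class at its electronic reaction energy plus 18.8 kcal/mol, margin 1.3 kcal/mol, as far as that range reaches from the median; both margins are on the correction between the two kinds of energy, neither on the level's own error. Worked on this step, the rule by the count of molecules gives -46.0 kcal/mol; computed: -45.5 kcal/mol; 0.5 kcal/mol apart, inside the count's margin of 2.0 kcal/mol. The class's rule on this step: -64.1 kcal/mol plus 18.8 kcal/mol gives -45.3 kcal/mol, 0.2 kcal/mol from the computed -45.5 kcal/mol, inside the class's margin of 1.3 kcal/mol; on this step the class's rule is the closer of the two.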